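In the reactant `Clc1cccc(-[c:4]2[n:3][n:9][n:2](-c3ccccc3)[n:7]2)c1`, the ring carbon C4 carries a meta-chlorophenyl group and the ring nitrogen N2 carries an unsubstituted phenyl group. The other side of the drawing holds `Clc1cccc([C:4]#[N+:7][N-:2]c2ccccc2)c1` and `[N:3]#[N:9]`. The step drawn here, read from left to right, is a loss of dinitrogen from a 2-substituted tetrazole to a nitrile imine.

One molecule gives two. The reactant's ring has five members: one carbon, C4, and four nitrogens. C4 is bonded to N3 on one side and to N7 on the other, N9 stands between N3 and N2, and N2 is bonded to N7. N3, N9 and N7 carry no substituent. Two bonds break: C4-N3 and N2-N9. Each of them joins a ring atom that carries an aryl group to one that carries none. The atoms N3 and N9, neighbours in the ring, make up the dinitrogen molecule, where N9-N3 is drawn as a triple bond. In the organic product the five-membered ring is gone, and C4, N7 and N2 form an open chain between the two aryl groups. C4-N7 is drawn there as a triple bond. N7 bears a formal positive charge and N2 a formal negative charge, whereas the reactant is drawn with no formal charges.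

Every structure stays as optimised in the gas phase; a solvent model changes the energy alone; a barrier is counted from the reactant at its lowest located minimum; every barrier here is an electronic energy at B3LYP-D3(BJ)/def2-SVP. From a conductor-like polarizable continuum model of acetonitrile to the SMD (solvation model based on density) continuum model of acetonitrile this step's barrier goes from 40.5 kcal/mol to 41.5 kcal/mol; the shift with the change of model is +1.0 kcal/mol. Looking at all 274 counted steps of this class, the median of the shifts is +1.1 kcal/mol, and +0.7 kcal/mol to +1.3 kcal/mol is the span of eight in ten; this step belongs to those counted and lies within that span. When a further step of the class is taken up, add 1.1 kcal/mol to its barrier in the conductor-like model of acetonitrile to estimate the one in the SMD model of acetonitrile; the margin that goes with the estimate is 0.4 kcal/mol (so far does the span reach from its median); the margin tells how well the one model's barrier can stand in for the other's, nothing on either model's accuracy. For the step at hand, 40.5 kcal/mol plus 1.1 kcal/mol gives 41.6 kcal/mol; computed in the SMD model of acetonitrile, the barrier is 41.5 kcal/mol; the two lie 0.1 kcal/mol apart, inside the margin; with nothing added the gap would be 1.0 kcal/mol.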